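`Brc1ccc(CC[S@H+:3][SiH2-:2])cc1>>Brc1ccc(CC[S:3][SiH3:2])cc1`

`COc1cccc(CC[S@@H+:3][SiH2-:2])c1>>COc1cccc(CC[S:3][SiH3:2])c1`

The pair shown is made of two reactions of a single class: each time, from left to right as drawn, a shift of a hydrogen from sulfur to silicon in the Lewis adduct of a silylene with a single thiol molecule, the second half of the insertion into the S-H bond, computed in the gas phase.

The single change between the two structures is on the ring at the end of the chain: the 4-bromophenyl member carries a bromine atom there and the 3-methoxyphenyl member a methoxy group. On the left-hand side of each reaction stands the adduct. S3 is bonded to H3, to the chain and to Si2, and it bears a formal positive charge; Si2 has two hydrogens of its own and bears a formal negative charge. On the right-hand side stands an uncharged molecule: S3 is bonded to the chain and to Si2, and Si2 has three hydrogens, the former H3 among them. In both reactions the Si2-H3 bond forms and the S3-H3 bond breaks. The changed group stands on neither S3, Si2 nor H3, nor on an atom next to them. Two methylene carbons separate S3 from the ring, on both sides of each reaction. In the 4-bromophenyl member the bromine stands on the ring carbon opposite the one bonded to the chain. In the 3-methoxyphenyl member one ring carbon lies between the carbon bearing the methoxy group and the one bonded to the chain.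

Right-hand side less left-hand side, taken between the reactant and the product, each at its lowest located minimum: that is either member's reaction energy; a difference of 1.0 kcal/mol or less is too close to call; above that, the lower reaction energy is the more negative or less positive one; what is compared throughout is the reaction energy at B3LYP-D3(BJ)/def2-SVP in the gas phase; structures are not part of the comparison: reactants and products are those of B3LYP-D3(BJ)/def2-SVP, and so are the harmonic frequencies; in the zero-point-corrected energy each molecule's electronic energy is raised by the zero-point energy of its harmonic vibrations.

In electronic energy the reaction energy of the 4-bromophenyl member is -45.2 kcal/mol and that of the 3-methoxyphenyl member -43.9 kcal/mol; the difference comes to 1.3 kcal/mol, and the lower value belongs to the 4-bromophenyl member.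

For the reaction energy in the zero-point-corrected energy the calculation returns -44.1 kcal/mol for the 4-bromophenyl member and -42.9 kcal/mol for the 3-methoxyphenyl member, so that the 4-bromophenyl member lies 1.2 kcal/mol lower.

The 3-methoxyphenyl member's reaction energy less the 4-bromophenyl member's equals the energy of an exchange on paper, in which the 3-methoxyphenyl member's reaction runs forwards and the 4-bromophenyl member's backwards.

The 4-bromophenyl member's reaction energy shifts by +1.1 kcal/mol between electronic energy and the zero-point-corrected energy; the 3-methoxyphenyl member's shifts by +1.0 kcal/mol; the difference reads +1.3 kcal/mol in electronic energy and +1.2 kcal/mol in the zero-point-corrected energy and so changes by 0.1 kcal/mol.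

For 123 counted pairs from 117 reactions of the class, signs aside, the median is 0.8 kcal/mol for a reaction energy's shift and 0.1 kcal/mol for a difference's change, and 0.2 kcal/mol bounds the change in eight pairs out of ten; of 60 pairs with a lower member in electronic energy, that member is still the lower in the zero-point-corrected energy in 54, the other one in none, and the call is too close in 6; the pairs counted for the class include this pair.

If a further pair from the class is to be judged, the difference in electronic energy serves as the estimate in the zero-point-corrected energy, to within 0.2 kcal/mol eight times out of ten; of the 60 ranked pairs the ranking survives in 54; a difference changes by 0.1 kcal/mol in the median, a reaction energy on its own shifts by 0.8 kcal/mol: at least twice as much; whether the harmonic treatment is right in itself, these counts do not say.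

The rule, applied to this pair, misses by 0.1 kcal/mol, within the 0.2 kcal/mol allowed; the ranking is the same both times: the 4-bromophenyl member lies lower in electronic energy and in the zero-point-corrected energy.

How often such an estimate holds was counted on some computed cases of the class; for further cases it may hold less often.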